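`C1CC[S:6]CC1.CC(C)[CH2:5][F:3]`

Notes to self on the sulfide and the alkyl fluoride. C5 is a methylene group: it carries F3 on one side and, on the other, a carbon with two methyl groups, so the branching stands right next to the reacting carbon. S6 has a ring methylene group on each side and carries no charge as drawn. The sulfide is a six-membered ring with one sulfur in it. The whole step as drawn: `C1CC[S:6]CC1.CC(C)[CH2:5][F:3]>>CC(C)[CH2:5][S+:6]1CCCCC1.[F-:3]`. As drawn, from left to right, this step is a bimolecular alkylation of a sulfide by an alkyl halide to a sulfonium salt. S6-C5 forms and C5-F3 breaks. The right-hand side shows F3 as fluoride and S6 with a formal positive charge.

From the structures alone, the forecaster pictured S6 reaching C5 from the side opposite F3. Both bond changes would pass through a single transition state, in one concerted stage. The forecaster reasoned that fluoride would be a poor leaving group with a short, strong bond to carbon. The branching beside C5 should add some cost, and the neutral sulfur should be only moderately nucleophilic. The forecaster argued that a charge-separated sulfonium and fluoride pair would make the step uphill in electronic energy. That should push the transition state toward the product side, so the forecaster expected it to be late. The forecaster reasoned that the decisive stretch of the bond to fluorine would lag, and it expected S6-C5 to change before C5-F3. The forecaster judged the height of the barrier from these costs combined.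

Now the path itself, starting from the reactant end. Barriers are counted from the complex of the two partners; unless something else is named they are given in electronic energy, in a conductor-like polarizable continuum model of acetonitrile, at B3LYP-D3(BJ)/ma-def2-SVP (with p functions on hydrogen); the geometries were optimised in that medium too. Bond orders are Wiberg bond orders in the IAO basis and charges are IAO charges.

Take the three atoms S6, C5 and F3: at 27% of the stretch of the path in which the bonds change the electronic energy at B3LYP-D3(BJ)/ma-def2-SVP (with p functions on hydrogen) in a conductor-like polarizable continuum model of acetonitrile is 22.7 kcal/mol above the complex of the two partners, with S6-C5 at 2.63 Å (bond order 0.17), C5-F3 at 1.74 Å (0.58).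

Where does the transition state lie? The transition state comes at 53% of the stretch of the path in which the bonds change. The blind forecast that the transition state would be late does not hold: judged by how far the bond changes have come at the transition state, 57% on average (under 40% early, over 60% late), the transition state is central; the per cent of the stretch says where it lies on the way, which is another measure.

How high is the barrier? The climb comes out as a 36.8 kcal/mol barrier in electronic energy above the complex of the two partners at ωB97M-V/def2-TZVP//B3LYP-D3(BJ)/ma-def2-SVP (with p functions on hydrogen) in a conductor-like polarizable continuum model of acetonitrile. Beside it stands a 29.1 kcal/mol barrier in electronic energy above the complex of the two partners at B3LYP-D3(BJ)/ma-def2-SVP (with p functions on hydrogen) in a conductor-like polarizable continuum model of acetonitrile. The blind forecast of 32.0 kcal/mol for the barrier in electronic energy above the complex of the two partners at B3LYP-D3(BJ)/ma-def2-SVP (with p functions on hydrogen) in a conductor-like polarizable continuum model of acetonitrile came out 2.9 kcal/mol too high.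

Do S6-C5 and C5-F3 change together or one after the other? S6-C5 reaches half of its change at 55% of the stretch of the path in which the bonds change. C5-F3 reaches half of its change at 41% of that stretch. On the sequence, the blind forecast that S6-C5 would change before C5-F3 along the path has the numbers leaning against it: they put C5-F3 ahead, though not by enough on every measure for a firm call. As for the shape of the path, the forecast that the path would run in one stage holds: the path runs in one stage.

Back to S6, C5 and F3: at 97% of the stretch of the path in which the bonds change the electronic energy at B3LYP-D3(BJ)/ma-def2-SVP (with p functions on hydrogen) in a conductor-like polarizable continuum model of acetonitrile is 18.4 kcal/mol above the complex of the two partners, with S6-C5 at 1.99 Å (bond order 0.86), C5-F3 at 2.48 Å (0.05).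

The point at 97% of that stretch is not the path's end: its energy stands 9.9 kcal/mol above the minimum at the product end of the path. The calculation gives a reaction energy in electronic energy between the minima at the two ends of the path at B3LYP-D3(BJ)/ma-def2-SVP (with p functions on hydrogen) in a conductor-like polarizable continuum model of acetonitrile that comes to 8.5 kcal/mol.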